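How high is the barrier in this step at rhodium? Let us read the drawing first, atom by atom, and come to the energies afterwards.

`[Rh+2:4]<-1<-2<-3<-4(<-[c-]5(C)[c]4(C)[c]1(C)[c]2(C)[c]53C)(<-[n:5]1c(-c2ccnc[cH:6]2)nccc1Sc1ccc(Cl)cc1)[O:1]C(C)=[O:2]>>[Rh+2:4]<-1<-2<-3<-4<-5(<-[O:1]=C(C)[OH:2])([c:6]6c(ccnc6)-c6nccc(Sc7ccc(cc7)Cl)[n:5]56)<-[c-]5([c]1(C)[c]2([c]3(C)[c]54C)C)C`

An arrow in the drawing marks a ligand atom that lends electrons to the metal, and neighbouring carbons with arrows are held side-on as one unit. What happens here is a carbon-hydrogen cleavage at rhodium in which a bound carboxylate takes the hydrogen. By the drawing, Rh4-C6 and H6-O2 form, and C6-H6 breaks. Energies and structures stem from the neural network potential OrbMol v2. At the start Rh4 bears pentamethylcyclopentadienyl and acetate. The pyrimidine lends N5 to Rh4 as well. One carbon next to N5 carries the pyridine ring, with C6 beside the junction of the two rings, and the other carbon next to N5 carries a sulfur bridge to a chlorophenyl ring. Though it is not drawn, at the start C6 is in contact with Rh4. O2 is the acetate oxygen that stays off the metal. In the final form, the pyridine and pyrimidine rings hold Rh4 as a chelate through C6 and N5, and acetic acid sits on Rh4 through O1, with the former H6 on O2.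

A forecaster was given the drawing, the kind of step and a note on the starting form, and no number. The forecaster reasoned that O2 already stood placed to reach H6 through a ring-like arrangement, and that closing the metallacycle asked only that the linked rings turn towards one plane, at some cost in strain. It judged that the positive charge made rhodium strongly electrophilic and that the electron-rich methylated ring helped the metal tolerate the change. It also saw C6 on an electron-poor pyridine, which made the hydrogen relatively acidic and promised a strong metal-aryl bond, and both features pointed to a low barrier. With the carbon-hydrogen bond already near the metal, it took the climb to cover mainly the proton shift and not the approach. For the energy change, it set the strong new metal-carbon bond against the trade of an anionic oxygen donor for neutral acetic acid, and it thought the stabilisation lost on neutralising a bare carboxylate roughly cancelled the strain of the start, leaving a slightly downhill step. At the saddle point it pictured Rh4-C6 nearly formed and C6-H6 clearly stretched, with the proton roughly midway to O2.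

Now for the calculation. OrbMol v2 aims to copy ωB97M-V/def2-TZVPD, and a small network trained at this level on similar steps corrected its electronic energies. The whole holds one positive charge overall, with no counterion. Zero-point energy is left out of the electronic energies, and a hydrogen moves in this step. Counting starts at the starting minimum, with gas-phase electronic energy. Your answer is a climb of 6.8 kcal/mol to the saddle point. One starting conformer lies behind the barrier. The barrier is counted from the form with a free carboxylate arm, not from the chelate. For the barrier the guess stood at 12.0 kcal/mol, 5.2 kcal/mol too high. The step ends 9.0 kcal/mol below its start. The guess for the end minus the start, -3.0 kcal/mol, lay 6.0 kcal/mol too high.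

Now walk through the geometry, one bond at a time. Rh4-C6 comes to 2.22 Å at the top of the barrier, against 2.57 Å in the starting form and 2.04 Å in the final form. On Rh4-C6 in the transition state the forecaster named 2.18 Å, which is 0.04 Å too short. Then follow the moving hydrogen. In the starting form C6-H6 is 1.09 Å, at the top of the barrier 1.32 Å. On C6-H6 in the transition structure the forecaster offered 1.36 Å, which is 0.04 Å too long. H6-O2 passes from 1.33 Å at the top of the barrier to 0.98 Å in the final form. The angle C6-H6-O2 is 167° at the top of the barrier. The frame around the metal completes the picture. Rh4-O1 moves from 2.04 Å in the starting form to 2.09 Å at the top of the barrier and to 2.17 Å in the final form. The angle N5-Rh4-C6 is 76° at the top of the barrier and 78° in the final form. At the top of the barrier the angle O1-Rh4-C6 comes to 100°.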